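What did the forecaster have in hand, and what did it lack? It had the structures, the bonds that change, the level, the medium and the question; it had no number from the calculation. The reaction it saw was this: `COc1c(c(cc([C:8](=[CH2:4])/[C:1](C)=[CH:9]/c2cc(O)c(OC)cc2)c1)OC)OC.C[CH:2]C>>c1(OC)c(OC)cc([C:8]([CH2:4][CH:2](C)C)/[C:1](=[CH:9]/c2cc(c(cc2)OC)O)C)cc1OC`. The step is an attack of a carbon radical on the methylene carbon of a vinyl arene.

Read as drawn, C4 is a methylene carbon doubly bonded to C8. C8 carries the ring with three methoxy groups and is joined to C1. C1 carries a methyl group and is doubly bonded to C9, and C9 carries the second ring, with its hydroxy and methoxy groups. C2 is the central carbon of the isopropyl radical. In the product C4-C2 is a new bond, C4-C8 is drawn single, and the unpaired electron is drawn on C8.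

Two things have to be known: how high the barrier stands, and how long C4-C2 is at the saddle point. What can be reasoned from the structures alone? The forecaster reasoned that the spin on C8 could spread into both rings and through the neighbouring alkene. It expected a clearly exothermic step and an early transition state. The forecaster assumed a nucleophilic radical and little help from polar effects, so it expected a barrier that would remain. It reasoned that delocalisation could develop only in part at an early transition state, so only part of the product stabilisation should reach the barrier. The forecaster thought the attraction between the radical and the large substrate would be partly lost at the transition state, which should raise the value slightly. For C4-C2, the forecaster reasoned that an early transition state would keep the forming bond long. It expected the exothermicity to stretch that length slightly.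

What can the calculation put against this reasoning? The origin of energies and coordinates is the neural network potential OrbMol v2. Throughout, gas-phase electronic energy is meant, measured from the complex of both partners.

How far apart do C4 and C2 stand at the saddle point? The optimised structure shows C4-C2 at 2.37 Å at the transition state. The guess of 2.32 Å for C4-C2 came out 0.05 Å too short. A single bond stands there in the other picture, with C4-C2 at 1.54 Å at the path's end.

What of the bonds next to it? The double bond at the methylene end shows C4-C8 measuring 1.34 Å at the reactant end of the path, C4-C8 at 1.36 Å in the transition state and C4-C8 at 1.51 Å at the product end. As drawn, C8-C1 is a single bond and C1-C9 a double bond on both sides, so the structures alone cannot say whether they change. The first of these shows C8-C1 at 1.49 Å at the path's reactant end, C8-C1 at 1.47 Å at the saddle and C8-C1 at 1.39 Å at the product end. The second shows C1-C9 at 1.34 Å at the start of the path, C1-C9 at 1.35 Å at the saddle and C1-C9 at 1.40 Å at the path's product end.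

That leaves the energies. What is the balance of the whole step? The calculation puts it at a reaction energy of -35.1 kcal/mol between the two end minima. And how high is the climb? The question of height is answered by a barrier of 5.1 kcal/mol. The blind guess of 6.5 kcal/mol for the barrier came out 1.4 kcal/mol too high. The barrier counts from one arrangement and conformer of the partners, and a lower one is not ruled out. The potential was fitted to ωB97M-V/def2-TZVPD.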